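Reading `CC(C)c1ccc([CH2:9][c:5]2[n:1][o:7][c:8](=O)[o:2]2)cc1>>CC(C)c1ccc([CH2:9][N:1]=[C:5]=[O:2])cc1.O=[C:8]=[O:7]` from left to right, I have to make C9-N1 and break C9-C5, N1-O7 and C8-O2.

As drawn, from left to right, this step is a loss of carbon dioxide from a dioxazolone to an isocyanate (the Lossen type).

I walk the structures atom by atom. In `CC(C)c1ccc([CH2:9][c:5]2[n:1][o:7][c:8](=O)[o:2]2)cc1` the ring holds five atoms: C5, N1, O7, C8 and O2. C8 also carries an oxygen outside the ring. C9 links the benzene ring with its isopropyl group to C5 on the left, and to N1 on the right. N1-O7 and C8-O2 are the two ring bonds that break. C5-O2 rises to a double bond in `CC(C)c1ccc(CN=C=O)cc1`. O7-C8 rises to a double bond in `O=C=O`.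

I write down what is open. How high is the saddle point of this step above the reactant? How far does that height differ from level to level? What does the reaction energy come to at each level? Which way does each level stand against the level of the geometries?

I fix the structures now. The saddle point and the minima on both sides are optimised at B3LYP-D3(BJ)/def2-SVP in the gas phase. Every other level is a single point on those structures. Energies are given in electronic energy at B3LYP-D3(BJ)/def2-SVP in the gas phase, unless something else is named, and a barrier is counted from the reactant at its lowest located minimum.

Now the height. The saddle point carries a 37.2 kcal/mol barrier in electronic energy above the reactant at its lowest located minimum at B3LYP-D3(BJ)/def2-SVP in the gas phase. I take the other levels one functional after another, and within each functional one basis set after another. The first single point carries a 36.8 kcal/mol barrier in electronic energy above the reactant at its lowest located minimum at B3LYP-D3(BJ)/6-31G(d)//B3LYP-D3(BJ)/def2-SVP in the gas phase. Next in line stands a 45.1 kcal/mol barrier in electronic energy above the reactant at its lowest located minimum at PBE0-D3(BJ)/def2-SVP//B3LYP-D3(BJ)/def2-SVP in the gas phase. Same functional, other basis set: here I read a 43.3 kcal/mol barrier in electronic energy above the reactant at its lowest located minimum at PBE0-D3(BJ)/def2-TZVP//B3LYP-D3(BJ)/def2-SVP in the gas phase. The last functional opens with a 48.1 kcal/mol barrier in electronic energy above the reactant at its lowest located minimum at M06-2X/6-31G(d)//B3LYP-D3(BJ)/def2-SVP in the gas phase. Its other basis set brings a 43.0 kcal/mol barrier in electronic energy above the reactant at its lowest located minimum at M06-2X/6-311+G(d,p)//B3LYP-D3(BJ)/def2-SVP in the gas phase.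

Now I turn to the other end of the path, with `CC(C)c1ccc(CN=C=O)cc1` and `O=C=O` on the right. The level of the geometries shows a reaction energy in electronic energy between the separate, relaxed molecules of the two sides at B3LYP-D3(BJ)/def2-SVP in the gas phase that comes to -38.3 kcal/mol. In the same order, the first single point shows a reaction energy in electronic energy between the separate, relaxed molecules of the two sides at B3LYP-D3(BJ)/6-31G(d)//B3LYP-D3(BJ)/def2-SVP in the gas phase that comes to -33.8 kcal/mol. Then I find a reaction energy in electronic energy between the separate, relaxed molecules of the two sides at PBE0-D3(BJ)/def2-SVP//B3LYP-D3(BJ)/def2-SVP in the gas phase that comes to -32.5 kcal/mol. Next comes a reaction energy in electronic energy between the separate, relaxed molecules of the two sides at PBE0-D3(BJ)/def2-TZVP//B3LYP-D3(BJ)/def2-SVP in the gas phase that comes to -33.8 kcal/mol. I note a reaction energy in electronic energy between the separate, relaxed molecules of the two sides at M06-2X/6-31G(d)//B3LYP-D3(BJ)/def2-SVP in the gas phase that comes to -29.6 kcal/mol. I close this list with a reaction energy in electronic energy between the separate, relaxed molecules of the two sides at M06-2X/6-311+G(d,p)//B3LYP-D3(BJ)/def2-SVP in the gas phase that comes to -39.0 kcal/mol.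

Last, I set each single point against the level of the geometries, in the same order. For the first single point, in electronic energy in the gas phase, the change from B3LYP-D3(BJ)/def2-SVP to B3LYP-D3(BJ)/6-31G(d)//B3LYP-D3(BJ)/def2-SVP moves the barrier, counted from the reactant at its lowest located minimum, by 0.4 kcal/mol, which counts as about the same. On the next functional, in electronic energy in the gas phase, the change from B3LYP-D3(BJ)/def2-SVP to PBE0-D3(BJ)/def2-SVP//B3LYP-D3(BJ)/def2-SVP raises the barrier, counted from the reactant at its lowest located minimum, by 7.8 kcal/mol. With its other basis set, in electronic energy in the gas phase, the change from B3LYP-D3(BJ)/def2-SVP to PBE0-D3(BJ)/def2-TZVP//B3LYP-D3(BJ)/def2-SVP raises the barrier, counted from the reactant at its lowest located minimum, by 6.1 kcal/mol. On the last functional, in electronic energy in the gas phase, the change from B3LYP-D3(BJ)/def2-SVP to M06-2X/6-31G(d)//B3LYP-D3(BJ)/def2-SVP raises the barrier, counted from the reactant at its lowest located minimum, by 10.9 kcal/mol. With its other basis set, in electronic energy in the gas phase, the change from B3LYP-D3(BJ)/def2-SVP to M06-2X/6-311+G(d,p)//B3LYP-D3(BJ)/def2-SVP raises the barrier, counted from the reactant at its lowest located minimum, by 5.8 kcal/mol.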